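Reading `COC(=O)[C:9]1=[C:5](c2ccc(Br)cc2)[C@H:7]2O[C@@H:3]1[CH:8]=[CH:4]2>>COC(=O)[C:9]#[C:5]c1ccc(Br)cc1.o1[cH:7][cH:4][cH:8][cH:3]1` from left to right, how far along its path does the saddle point lie, and where does that place this step among others of its class?

Let us start with the bonds. Two bonds have to break, C7-C5 and C3-C9, and these are the only two that go. The left side of the reaction is one bicyclic molecule, and the right side holds two separate molecules. The step drawn here, read from left to right, is a retro-Diels-Alder loss of an alkyne from a 7-oxanorbornadiene to a furan.

Now take the reactant atom by atom. C7 and C3 are its two bridgehead carbons. Each carries one hydrogen, and the ring oxygen bridges them. Two carbon chains also connect C7 to C3. One runs through C5 and C9, which share a double bond. The other runs through C4 and C8, which share a double bond as well. The carbons therefore make up a six-membered ring, in the sequence C7, C5, C9, C3, C8, C4, and the oxygen spans it, so that two five-membered rings share the oxygen and both bridgeheads.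

What sits at these atoms? C9 bears the methyl ester group, joined through its carbonyl carbon. C5 bears a phenyl ring with bromine at the para position. C4 and C8 carry one hydrogen each and no other group. So C7-C5 runs from the aryl-bearing alkene carbon to one bridgehead, and C3-C9 runs from the ester-bearing alkene carbon to the other bridgehead.

Now follow the atoms to the right side. With C7-C5 and C3-C9 broken, C5 and C9 leave as the alkyne, still holding their groups, so the aryl ring stands at one end of it and the ester group at the other. C9-C5 rises to a triple bond. The oxygen keeps both of its bonds to carbon, and with C7, C4, C8 and C3 it remains as a five-membered ring, the furan. Written with alternating bonds, that ring shows the other three changes. C7-C4 rises to a double bond. C8-C3 rises to a double bond. C4-C8 drops to a single bond. Each of the four ring carbons of the furan keeps its one hydrogen.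

A bond's progress is the share made of its change in Wiberg bond order from end to end of the path; the energies, electronic, in the gas phase, at B3LYP-D3(BJ)/def2-SVP, count from the minimum at the reactant end of the path. The barrier comes to 35.6 kcal/mol, the reaction energy to +11.8 kcal/mol. At the saddle point C7-C5 measures 2.33 Å (bond order 0.31) and C3-C9 measures 2.10 Å (bond order 0.39). The 90 steps of its class, computed alike, have a median of 60% for how far the two breaking bonds have come at the saddle point, and eight of ten lie between 59% and 62%; here it is 63% on the mean: this step lies at the upper edge of that span, within a point of its end. Up to a reaction energy of +11.2 kcal/mol, their median, these steps make up the less uphill half, with saddle points at a median of 60%; the other half at 61%: within a point of each other: in this class the two halves do not part; this step is of the more uphill half. The 87 classes computed alike, cut in three by their median reaction energies: in the most downhill third (-107.9 kcal/mol to -31.5 kcal/mol) the classes' saddle points lie at a median of 27%, in the middle third at 39%, in the third at the uphill end (-9.5 kcal/mol to +39.7 kcal/mol) at 51%; this step's class, at +11.2 kcal/mol, is of the last third; for related steps textbooks know this direction, the more downhill the earlier the saddle point, as the Hammond postulate. Within 2 points of the median of this step's class: there lie eight of ten or more of its steps, and so much a next step of the class has to allow for.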